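`CC(=O)/[CH:6]=[N+:7](\C)[CH2-:3].C1CC1[CH:4]=[CH2:2]`

Let me look at what sits where. C6 carries an acetyl group and is double-bonded to N7. N7 carries a methyl group and the formal positive charge. C3 is a methylene end with the formal negative charge. On the other molecule, C4 carries a cyclopropyl group and C2 is a bare methylene end. Here is the reaction as drawn: `CC(=O)/[CH:6]=[N+:7](\C)[CH2-:3].C1CC1[CH:4]=[CH2:2]>>CC(=O)[C@@H:6]1[N:7](C)[CH2:3][C@@H:4](C2CC2)[CH2:2]1`.

As drawn, from left to right, this step is a 1,3-dipolar cycloaddition of an azomethine ylide to an alkene.

I read off the changes. C6-C2 forms. C3-C4 forms. C2-C4 drops to a single bond, and so does C6-N7. In the drawn product, C6, N7, C3, C4 and C2 make a five-membered ring. The saddle point is exo, and s-cis at the carbonyl group on C6. It and the minima on both sides were optimised at B3LYP-D3(BJ)/def2-SVP in the gas phase.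

Now my questions. How high is the barrier at that level? What do the other levels give for this same saddle point? And how far does each number stand from the first one?

I fix my terms: what follows is electronic energy at B3LYP-D3(BJ)/def2-SVP in the gas phase, with each barrier counted from the separated molecules, wherever nothing else is named. The calculation gives a barrier of 2.0 kcal/mol above the separated molecules, in electronic energy at B3LYP-D3(BJ)/def2-SVP in the gas phase.

Now the other levels, one functional after another. I begin with the two levels that lack the dispersion term. One of them brings a barrier of 10.3 kcal/mol above the separated molecules, in electronic energy at B3LYP/6-31G(d)//B3LYP-D3(BJ)/def2-SVP in the gas phase. The other brings a barrier of 10.9 kcal/mol above the separated molecules, in electronic energy at B3LYP/def2-SVP//B3LYP-D3(BJ)/def2-SVP in the gas phase. Next I restore the dispersion term and change the basis set. That step of my round brings a barrier of 5.3 kcal/mol above the separated molecules, in electronic energy at B3LYP-D3(BJ)/def2-TZVP//B3LYP-D3(BJ)/def2-SVP in the gas phase. Two levels remain. One returns a barrier of 3.9 kcal/mol above the separated molecules, in electronic energy at M06-2X/6-311+G(d,p)//B3LYP-D3(BJ)/def2-SVP in the gas phase. The last returns a barrier of 3.2 kcal/mol above the separated molecules, in electronic energy at ωB97X-D/def2-SVP//B3LYP-D3(BJ)/def2-SVP in the gas phase.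

What about the two ends of the step? I start again from the geometry's own level, with a -52.7 kcal/mol reaction energy between the separate, relaxed molecules of the two sides, in electronic energy at B3LYP-D3(BJ)/def2-SVP in the gas phase. My round of levels opens with a -46.7 kcal/mol reaction energy between the separate, relaxed molecules of the two sides, in electronic energy at B3LYP/6-31G(d)//B3LYP-D3(BJ)/def2-SVP in the gas phase. Beside it stands a -44.8 kcal/mol reaction energy between the separate, relaxed molecules of the two sides, in electronic energy at B3LYP/def2-SVP//B3LYP-D3(BJ)/def2-SVP in the gas phase. Then comes a -46.3 kcal/mol reaction energy between the separate, relaxed molecules of the two sides, in electronic energy at B3LYP-D3(BJ)/def2-TZVP//B3LYP-D3(BJ)/def2-SVP in the gas phase. I note a -57.9 kcal/mol reaction energy between the separate, relaxed molecules of the two sides, in electronic energy at M06-2X/6-311+G(d,p)//B3LYP-D3(BJ)/def2-SVP in the gas phase. The round closes with a -64.5 kcal/mol reaction energy between the separate, relaxed molecules of the two sides, in electronic energy at ωB97X-D/def2-SVP//B3LYP-D3(BJ)/def2-SVP in the gas phase.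

Now the shifts, in the same order, each against the geometry's own level. From B3LYP-D3(BJ)/def2-SVP to B3LYP/6-31G(d)//B3LYP-D3(BJ)/def2-SVP the barrier, counted from the separated molecules, rises by 8.3 kcal/mol; both barriers are in electronic energy in the gas phase. What does the dispersion term do by itself? At B3LYP-D3(BJ)/def2-SVP, in electronic energy, the D3(BJ) dispersion term lowers the barrier, counted from the separated molecules, by 8.9 kcal/mol. I turn to the basis set. From B3LYP-D3(BJ)/def2-SVP to B3LYP-D3(BJ)/def2-TZVP//B3LYP-D3(BJ)/def2-SVP the barrier, counted from the separated molecules, rises by 3.3 kcal/mol; both barriers are in electronic energy in the gas phase. Two shifts are left. From B3LYP-D3(BJ)/def2-SVP to M06-2X/6-311+G(d,p)//B3LYP-D3(BJ)/def2-SVP the barrier, counted from the separated molecules, rises by 1.9 kcal/mol; both barriers are in electronic energy in the gas phase. From B3LYP-D3(BJ)/def2-SVP to ωB97X-D/def2-SVP//B3LYP-D3(BJ)/def2-SVP the barrier, counted from the separated molecules, rises by 1.2 kcal/mol; both barriers are in electronic energy in the gas phase.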